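`CC[C:7]#[N+:5][O-:6].FC(F)(F)[C:8]#[CH:3]>>CC[c:7]1[n:5][o:6][c:8](C(F)(F)F)[cH:3]1`

`CC[C:7]#[N+:5][O-:6].C[C:8]#[CH:3]>>CC[c:7]1[n:5][o:6][c:8](C)[cH:3]1`

Taken from left to right as drawn, each of the two reactions is a 1,3-dipolar cycloaddition of a nitrile oxide to an alkyne.

Same in both the trifluoromethyl member and the methyl member: the left-hand side holds a nitrile oxide with an ethyl group on C7, C7 triple-bonded to N5 and N5 bonded to O6, with a positive formal charge on N5 and a negative one on O6. The second molecule there is an alkyne, C3 triple-bonded to C8, with a hydrogen on C3. The right-hand side of each is one molecule, a ring of five atoms running C7, N5, O6, C8, C3. Two bonds are new there: C7-C3 forms, and O6-C8 forms. No pair of labelled atoms bonded on the left is parted on the right. C7-N5 and C3-C8 are triple on the left and drawn as ring bonds on the right. N5-O6 is a ring bond too, and both formal charges are gone. The one changed group is a trifluoromethyl group in the trifluoromethyl member and a methyl group in the methyl member. It is attached to C8 on both sides, directly on an atom whose bonds change: an alkyne carbon on the left, the ring carbon between O6 and C3 on the right.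

Reactants and products keep the structures optimised at B3LYP-D3(BJ)/def2-SVP, at whichever level their energy is computed; lower means more negative or less positive, and a lower member is named only where the two differ by more than 1.0 kcal/mol; neither the kind of energy nor the medium changes: each number is an electronic reaction energy in the gas phase; either member's reaction energy is a difference between the separate, relaxed molecules of the two sides: right-hand side less left-hand side.

At B3LYP/def2-SVP the reaction energy of the trifluoromethyl member is -78.6 kcal/mol and that of the methyl member -76.6 kcal/mol: a difference of 2.0 kcal/mol, and the trifluoromethyl member lies lower.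

Taken at B3LYP-D3(BJ)/def2-SVP, the reaction energy is -83.6 kcal/mol in the trifluoromethyl member's case and -81.6 kcal/mol in the methyl member's, so that the trifluoromethyl member lies 2.0 kcal/mol lower.

On paper, the methyl member's reaction forwards and the trifluoromethyl member's backwards add up to an exchange, whose energy is the methyl member's reaction energy less the trifluoromethyl member's.

From B3LYP/def2-SVP to B3LYP-D3(BJ)/def2-SVP, -5.0 kcal/mol is the shift of the trifluoromethyl member's reaction energy and -5.0 kcal/mol that of the methyl member's: the difference stays at +2.0 kcal/mol, the same to the tenth.

The count for this class covers 245 pairs built from 172 reactions: a pair's difference changes by a median of 0.4 kcal/mol, against 6.4 kcal/mol for a reaction energy alone, both as sizes; in eight pairs out of ten the change is 0.9 kcal/mol or less; 162 pairs can be ranked at B3LYP/def2-SVP, and at B3LYP-D3(BJ)/def2-SVP the ranking is unchanged in 144, reversed in none and lost, as too close, in 18; this pair is one of the pairs counted for the class.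

If a pair is a new one of this class, take the difference as it stands at B3LYP/def2-SVP and use that value at B3LYP-D3(BJ)/def2-SVP: eight pairs out of ten stay within 0.9 kcal/mol; the lower member stays the lower in 144 of 162 pairs that can be ranked; a difference changes by 0.4 kcal/mol in the median, a reaction energy on its own shifts by 6.4 kcal/mol: at least twice as much; the counts compare one setting with the other and give no verdict on either level.

The rule holds exactly here: the difference is the same to the tenth at both settings; at B3LYP/def2-SVP as at B3LYP-D3(BJ)/def2-SVP, the lower reaction energy belongs to the trifluoromethyl member.

How often such an estimate holds was counted on some computed cases of the class; for further cases it may hold less often.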